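What does this large molecule have to pay for the one change we are about to draw? We put the step on the board: `c1ccccc1-c1c(C)oc2c(ccc3OC[C@H]4[C@H](c5c(OC4(C)C)ccc(c5O)/[C:6](=[CH:9]\C)[O:8][CH2:2][CH:4]=[CH2:1])c32)c1=O>>[C@H]12[C@@H](C(Oc3c2c(O)c(cc3)[C:6]([C@@H:9]([CH2:1][CH:4]=[CH2:2])C)=[O:8])(C)C)COc2ccc3c(=O)c(-c4ccccc4)c(oc3c12)C`. In kind, the step is a Claisen rearrangement of an allyl enol ether.

Let us read the labels slowly. In the reactant, O8 joins C6 to C2, C2 carries C4, and C4 is double-bonded to the terminal methylene carbon C1. C6 is double-bonded to C9, and C9 bears a methyl group and one hydrogen. C6 also sits on a benzene ring, and the ring carbon next to that attachment carries a hydroxyl group. In the product, C9 bears hydrogen, the methyl group, C6 and C1. So the drawing asks for two changes that we can name at once: C1-C9 forms and C2-O8 breaks. Around them, C6-C9 drops to a single bond, O8-C6 turns into a double bond, C4-C2 becomes double, and C1-C4 turns into a single bond.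

We have three pictures to lay side by side: reactant, saddle point and product. How stretched is the bond that breaks, and how close are the atoms of the bond that forms? The optimised structure on the left has C2-O8 measuring 1.44 Å at the path's reactant end. The structure between the two sides has lengths of 2.24 Å for C1-C9 and 1.90 Å for C2-O8 in the transition structure. The structure on the right has a C1-C9 separation of 1.54 Å at the path's end.

GFN2-xTB provided the Wiberg bond orders. How much bonding do those two distances carry? The calculation assigns a C1-C9 bond order of 0.33 at the saddle point and a C2-O8 bond order of 0.44. What of the allyl carbons? There we find a C4-C2 bond order of 1.38 and a C1-C4 bond order of 1.54. And the two bonds around C6? They carry a C6-C9 bond order of 1.43 and an O8-C6 bond order of 1.30.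

Now to the price we asked about. Barriers start from the minimum at the start of the path, as gas-phase electronic energy, save where noted. The origin of the coordinates and energies is the neural network potential OrbMol v2. For this step the calculation gives a barrier of 27.7 kcal/mol. And what is the balance between reactant and product? The computed answer is a -24.1 kcal/mol reaction energy, between the path's two minima. The barrier is that of a single starting conformer. The potential was trained to match ωB97M-V with def2-TZVPD. One shift fitted to DFT on steps of this kind lowered the energy of the saddle point by three tenths of a kcal/mol.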